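Which groups sit on or next to the reacting atoms? In `CC(C)[N:3]=[N+:9]=[N-:1].C/[CH:8]=[CH:4]\[N+](=O)[O-]>>CC(C)[N:3]1[N:9]=[N:1][C@H:8](C)[C@@H:4]1[N+](=O)[O-]`, the azide carries an isopropyl group on N3, and its chain of three nitrogens runs from N3 through N9 to N1. The alkene carries a nitro group on C4 and a methyl group on C8, each of these two carbons also bears one hydrogen, and the two groups are drawn cis across C4-C8.

As drawn, from left to right, this step is a 1,3-dipolar cycloaddition of an azide to an alkene.

What stands on each side? The left side holds two separate molecules, the open-chain azide and the alkene. The right side holds one molecule, built on a five-membered ring of N3, N9, N1, C8 and C4.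

Which bonds are new, and which are gone? Two bonds form: N3-C4 and N1-C8. No bond breaks outright. N3-N9 drops to a single bond, and C4-C8 drops to a single bond.

What else differs in the drawing? The formal plus charge on N9 and the formal minus charge on N1 are absent from the product. N3 is bound to three atoms on the right: N9, C4 and the central carbon of the isopropyl group. C4 and C8, doubly bonded on the left, are drawn with a defined configuration on the right.

Only the level of the energy changes: the geometries are those of B3LYP-D3(BJ)/def2-SVP; each reaction energy is taken between the separate, relaxed molecules of the two sides; electronic energies in the gas phase are used throughout. From B3LYP-D3(BJ)/def2-SVP to B3LYP-D3(BJ)/def2-TZVP this step's reaction energy goes from -30.7 kcal/mol to -22.9 kcal/mol: a shift of +7.8 kcal/mol. Over 636 counted steps of this class, the shift has a median of +6.8 kcal/mol, eight of ten from +6.1 kcal/mol to +8.1 kcal/mol; this step is among those counted and lies inside that span. For a further step of this class, the reaction energy at B3LYP-D3(BJ)/def2-TZVP is estimated as the one at B3LYP-D3(BJ)/def2-SVP plus 6.8 kcal/mol, usually to within 1.3 kcal/mol, as far as that span reaches from the median; the margin tells how well the one level can stand in for the other in this class, not how accurate either is. Applied to this step, the rule turns -30.7 kcal/mol into -23.9 kcal/mol (plus 6.8 kcal/mol), where B3LYP-D3(BJ)/def2-TZVP gives -22.9 kcal/mol, a gap of 1.0 kcal/mol, inside the margin.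

How often such an estimate holds was counted on some computed cases of the class; for further cases it may hold less often.

This step's reaction energy is better taken from ωB97M-V/def2-TZVP, which on the same geometries gives -33.7 kcal/mol.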